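`CC(C)(C)O[C@@:5]1([F:9])C([N+](=O)[O-])=CC=C(F)[CH-:8]1`

A: C5 carries a tert-butoxy oxygen and F9. Its ring neighbours are C8, which has one hydrogen and the formal negative charge, and a carbon bearing the nitro group. The other neighbour of C8 bears a second fluorine.

B: And the change as drawn?

A: The drawing is `CC(C)(C)O[C@@:5]1([F:9])C([N+](=O)[O-])=CC=C(F)[CH-:8]1>>CC(C)(C)O[c:5]1c([N+](=O)[O-])ccc(F)[cH:8]1.[F-:9]`. C5-F9 breaks, fluoride leaves as an anion, and the ring on the product side is aromatic as drawn.

B: What kind of step is that?

A: As drawn, from left to right, this step is an elimination step of a nucleophilic aromatic substitution (the halide leaves the sigma complex).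

B: What would one expect from these structures, before any energy?

A: The forecaster reasoned that the charge would spread over C8, the two carbons conjugated with it and the nitro group. It judged that one nitro group would give limited stabilisation. The ring fluorine should help only weakly, through induction. The forecaster concluded that the reactant should sit in a shallow well. Charge feeding into the antibonding orbital should already weaken the carbon-fluorine bond. The continuum should accommodate the departing fluoride. The forecaster concluded that the loss of fluoride should be easy.

B: And the energy balance of the whole step?

A: The forecaster expected a clearly downhill step. Regaining the aromatic ring should be worth a great deal, and well-solvated fluoride should help. Against this would stand the lost delocalisation of the anion and the high energy of a compact fluoride.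

B: Then the calculation.

A: Energies are given in electronic energy at ωB97M-V/def2-TZVP//B3LYP-D3(BJ)/ma-def2-SVP (with p functions on hydrogen) in a conductor-like polarizable continuum model of dimethyl sulfoxide and a barrier is counted from the reactant at its lowest located minimum, unless something else is named; the geometries were optimised in that medium too.

B: How high is the climb?

A: The calculation gives a 4.3 kcal/mol barrier above the reactant at its lowest located minimum, in electronic energy at ωB97M-V/def2-TZVP//B3LYP-D3(BJ)/ma-def2-SVP (with p functions on hydrogen) in a conductor-like polarizable continuum model of dimethyl sulfoxide. On that climb, the blind forecast of 4.0 kcal/mol for the barrier in electronic energy above the reactant at its lowest located minimum at ωB97M-V/def2-TZVP//B3LYP-D3(BJ)/ma-def2-SVP (with p functions on hydrogen) in a conductor-like polarizable continuum model of dimethyl sulfoxide turned out 0.3 kcal/mol too low, which counts as a hit.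

B: Is that the only number one could quote for this saddle point?

A: Zero-point energy comes next, and with it the saddle point stands at a 3.8 kcal/mol barrier above the reactant at its lowest located minimum, in electronic energy with zero-point energy at ωB97M-V/def2-TZVP//B3LYP-D3(BJ)/ma-def2-SVP (with p functions on hydrogen) in a conductor-like polarizable continuum model of dimethyl sulfoxide. Enthalpy brings a 3.7 kcal/mol barrier above the reactant at its lowest located minimum, in enthalpy at ωB97M-V/def2-TZVP//B3LYP-D3(BJ)/ma-def2-SVP (with p functions on hydrogen) in a conductor-like polarizable continuum model of dimethyl sulfoxide.

B: And free energy, harmonic to begin with?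

A: There we have a 3.9 kcal/mol barrier above the reactant at its lowest located minimum, in free energy (harmonic, 1 atm) at ωB97M-V/def2-TZVP//B3LYP-D3(BJ)/ma-def2-SVP (with p functions on hydrogen) in a conductor-like polarizable continuum model of dimethyl sulfoxide. The other standard state brings a 3.9 kcal/mol barrier above the reactant at its lowest located minimum, in free energy (harmonic, 1 M) at ωB97M-V/def2-TZVP//B3LYP-D3(BJ)/ma-def2-SVP (with p functions on hydrogen) in a conductor-like polarizable continuum model of dimethyl sulfoxide.

B: What is done with the soft vibrations?

A: In the treatment after Grimme, each vibration's entropy lies between that of a harmonic oscillator and that of a free rotor, the softer vibrations lying closer to the rotor, while zero-point energy and enthalpy stay harmonic. That treatment yields a 3.8 kcal/mol barrier above the reactant at its lowest located minimum, in free energy (low modes after Grimme, 1 atm) at ωB97M-V/def2-TZVP//B3LYP-D3(BJ)/ma-def2-SVP (with p functions on hydrogen) in a conductor-like polarizable continuum model of dimethyl sulfoxide. Its counterpart at the other standard state is a 3.8 kcal/mol barrier above the reactant at its lowest located minimum, in free energy (low modes after Grimme, 1 M) at ωB97M-V/def2-TZVP//B3LYP-D3(BJ)/ma-def2-SVP (with p functions on hydrogen) in a conductor-like polarizable continuum model of dimethyl sulfoxide.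

B: Now the same geometries at other levels.

A: For these, keeping the structures of the saddle point and of the minima on both sides as B3LYP-D3(BJ)/ma-def2-SVP (with p functions on hydrogen) gave them, the barrier in electronic energy above the reactant at its lowest located minimum in a conductor-like polarizable continuum model of dimethyl sulfoxide is 1.8 kcal/mol at B3LYP-D3(BJ)/ma-def2-SVP (with p functions on hydrogen), 2.1 kcal/mol at B3LYP-D3(BJ)/def2-TZVP, 6.1 kcal/mol at M06-2X/def2-TZVP and 4.3 kcal/mol at ωB97M-V/def2-TZVP.

B: And the medium?

A: The barrier, counted from the reactant at its lowest located minimum, falls by 1.7 kcal/mol on the way from the gas phase into a conductor-like polarizable continuum model of dimethyl sulfoxide, at B3LYP-D3(BJ)/ma-def2-SVP (with p functions on hydrogen), both on the geometries optimised in a conductor-like polarizable continuum model of dimethyl sulfoxide, in electronic energy. For a second continuum, the barrier, counted from the reactant at its lowest located minimum, falls by 1.6 kcal/mol on the way from the gas phase into a conductor-like polarizable continuum model of dichloromethane, at B3LYP-D3(BJ)/ma-def2-SVP (with p functions on hydrogen), both on the geometries optimised in a conductor-like polarizable continuum model of dimethyl sulfoxide, in electronic energy. For a third, the barrier, counted from the reactant at its lowest located minimum, falls by 1.8 kcal/mol on the way from the gas phase into a conductor-like polarizable continuum model of water, at B3LYP-D3(BJ)/ma-def2-SVP (with p functions on hydrogen), both on the geometries optimised in a conductor-like polarizable continuum model of dimethyl sulfoxide, in electronic energy.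

B: Where does the step lead?

A: The path has a -7.8 kcal/mol reaction energy between the minima at the two ends of the path, in electronic energy at ωB97M-V/def2-TZVP//B3LYP-D3(BJ)/ma-def2-SVP (with p functions on hydrogen) in a conductor-like polarizable continuum model of dimethyl sulfoxide. It also shows a -16.8 kcal/mol reaction energy between the minima at the two ends of the path, in electronic energy at B3LYP-D3(BJ)/ma-def2-SVP (with p functions on hydrogen) in a conductor-like polarizable continuum model of dimethyl sulfoxide. The step has a -3.7 kcal/mol reaction energy between the separate, relaxed molecules of the two sides, in electronic energy at ωB97M-V/def2-TZVP//B3LYP-D3(BJ)/ma-def2-SVP (with p functions on hydrogen) in a conductor-like polarizable continuum model of dimethyl sulfoxide. The blind forecast of -20.0 kcal/mol for the reaction energy in electronic energy between the separate, relaxed molecules of the two sides at ωB97M-V/def2-TZVP//B3LYP-D3(BJ)/ma-def2-SVP (with p functions on hydrogen) in a conductor-like polarizable continuum model of dimethyl sulfoxide turned out 16.3 kcal/mol too low.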